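Start with what sits around the reacting atoms. One partner is formaldehyde, `[O:3]=[CH2:6]`: the carbonyl carbon C6 carries two hydrogens and is doubly bonded to O3. The other partner is an allene, `C=[C:7]=[CH:8][CH:5](C)N`. C7 is the central carbon of the allene, C8 is the allene end that bears one hydrogen, and C8 is joined to C5. C5 is a saturated carbon with a methyl group, an amino group and the hydrogen H5 on it. The product is `C=[C:7]([CH2:6][OH:3])/[CH:8]=[C:5](\C)N`, a diene with a hydroxymethyl group on C7.

Reading the two sides against each other gives the bookkeeping. C6-C7 forms and O3-H5 forms, while C5-H5 breaks. C7-C8 drops to a single bond, C5-C8 rises to a double bond, and C6-O3 drops to a single bond. The reacting atoms C6, C7, C8, C5, H5 and O3 make up a ring of six atoms at the transition state.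

What would one expect from the drawing alone? The forecaster reasoned that the amino lone pair would support positive charge growing on C5 as H5 leaves, and that the methyl group would help a little as well. It reasoned that O3 would turn alkoxide-like once C7 had begun to bond to C6. The forecaster concluded that carbon-carbon bonding would make up one stage and the hydrogen shift a second stage, all over a single transition state. Within the hydrogen shift, the forecaster expected C5-H5 to loosen ahead of the closing of O3-H5. The forecaster thought that the donor group and the conjugation won in the product should keep the climb below that of a plain hydrocarbon case, and it expected a transition state in the middle of the path.

Now to the calculation, with two conventions stated up front. Throughout, energies are given in electronic energy at B3LYP-D3(BJ)/def2-SVP in the gas phase, unless something else is named, and a barrier is counted from the complex of the two partners. Also, charges are IAO charges and bond orders are Wiberg bond orders in the IAO basis.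

The place to look on the way up is the six-atom ring shortly ahead of the top, where the carbon-carbon gap and the position of H5 between C5 and O3 can be read side by side. In the computed path, 49% into the stretch of the path in which the bonds change, the electronic energy at B3LYP-D3(BJ)/def2-SVP in the gas phase stands at 22.9 kcal/mol above the complex of the two partners; C6-C7 is 2.10 Å long (bond order 0.32), O3-H5 is 1.51 Å long (0.19), C5-H5 is 1.16 Å long (0.67).

How high is the top? The saddle point stands for a barrier of 24.2 kcal/mol in electronic energy above the complex of the two partners at B3LYP-D3(BJ)/def2-SVP in the gas phase. A single-point energy on the same geometry yields a barrier of 29.7 kcal/mol in electronic energy above the complex of the two partners at ωB97M-V/def2-TZVP//B3LYP-D3(BJ)/def2-SVP in the gas phase. On the height, the blind forecast of 17.0 kcal/mol for the barrier in electronic energy above the complex of the two partners at B3LYP-D3(BJ)/def2-SVP in the gas phase was 7.2 kcal/mol too low.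

Where on the path does the top lie? The transition state comes at 56% of the stretch of the path in which the bonds change. The blind forecast that the transition state would be central holds: judged by how far the bond changes have come, the transition state is central.

Next the question of whether the changes split into separate parts. The forecast that the path would run in two stages does not hold: along the path the bonds change in one stage. As for the two bonds to H5, the forecast that C5-H5 would change before O3-H5 along the path stays open: the calculation does not settle it.

What remains is the product end, where the former H5 belongs to O3 and the hydroxymethyl group hangs on C7. There, 98% into the stretch of the path in which the bonds change, the electronic energy at B3LYP-D3(BJ)/def2-SVP in the gas phase stands at 15.1 kcal/mol below the complex of the two partners; C6-C7 is 1.61 Å long (bond order 0.94), O3-H5 is 0.97 Å long (0.81), C5-H5 is 1.91 Å long (0.05).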